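Which bonds have to be made and broken when these two molecules react, `[CH:7]#[N+:9][O-:4].FC(F)(F)[C:2](C(F)(F)F)=[O:5]>>FC(F)(F)[C:2]1(C(F)(F)F)[O:4][N:9]=[CH:7][O:5]1`?

As drawn, from left to right, this step is a 1,3-dipolar cycloaddition of a nitrile oxide to a carbonyl group.

Two new bonds have to be made: C7-O5, from the carbon of the nitrile oxide to the carbonyl oxygen, and O4-C2, from the oxygen of the nitrile oxide to the carbonyl carbon. As drawn, no bond has to be broken outright. C7-N9 drops to a double bond, and O5-C2 drops to a single bond.

Now take the two molecules in turn. The nitrile oxide is a chain of three heavy atoms, with C7 joined to N9 and N9 joined to O4. C7 carries one hydrogen and is tied to N9 by a triple bond. N9 bears the formal positive charge. O4, joined to N9 by a single bond, bears the formal negative charge. The two ends of this chain are C7 and O4, so these are the atoms that take up the new bonds.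

The second molecule is hexafluoroacetone. Its carbonyl carbon C2 carries two trifluoromethyl groups, six fluorine atoms in all, and a double bond to O5. Its two reacting atoms are C2 and O5, the two ends of that double bond. The trifluoromethyl groups stay on C2 as drawn.

Two molecules become one. The product holds a five-membered ring of C2, O4, N9, C7 and O5. C2 now bears both ring oxygens beside its two trifluoromethyl groups, C7 bears its hydrogen, O5 and a double bond to N9, and the drawn structure carries no formal charges.

In this class two molecules meet at the saddle point; level, geometries and harmonic frequencies: B3LYP-D3(BJ)/def2-SVP; ideal gases, 298.15 K, 1 atm each; barriers count from the separated molecules. A Gibbs free energy of activation adds to the electronic barrier the changes in zero-point energy, thermal enthalpy and, times minus the temperature, entropy. In electronic energy 5.7 kcal/mol, in free energy 18.4 kcal/mol: this reaction's correction comes to +12.7 kcal/mol. The entropy term alone comes to +12.4 kcal/mol: at the saddle point two molecules move as one unit, and free motion has turned into vibration. In the 47 reactions counted for this class the median correction is +13.7 kcal/mol, four in five from +12.7 kcal/mol to +14.8 kcal/mol; here it lies at the lower end of that range. Among these reactions a correction of +13.7 kcal/mol brought the electronic barrier to the one in free energy, within a margin of 1.1 kcal/mol, in at least four cases in five. Here: 5.7 kcal/mol plus 13.7 kcal/mol makes 19.4 kcal/mol, against 18.4 kcal/mol computed: 1.0 kcal/mol apart, inside the margin.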